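I start at the reactant end of the path. Two ketenes, every bond as drawn. One partner is `CC[CH:7]=[C:9]=O`. Its C7 carries the ethyl group and one hydrogen, and C7 is double-bonded to C9. C9 is the central carbon of that ketene, with a double bond to its own oxygen on the other side. The other partner is `BrC=[C:5]=[O:4]`. Its outer carbon carries bromine and one hydrogen. C5 is the central carbon here, double-bonded to that outer carbon and to O4.

Now I read the other end of the reaction. The product is `CC[C@H:7]1[C:9](=O)[O:4]/[C:5]1=C/Br`. It holds a four-membered ring. I walk round it atom by atom: C7, then C5, then O4, then C9, and back to C7. So I can write the list of changes. C7-C5 forms, and it joins the outer carbon of the ethyl ketene to the central carbon of the bromo ketene. C9-O4 forms, and it joins the central carbon of the ethyl ketene to the oxygen of the bromo ketene. C7-C9 drops to a single bond. C5-O4 drops to a single bond. C9 keeps its double bond to its own oxygen, now outside the ring. C5 keeps its double bond to the carbon with the bromine, also outside the ring. C7 ends up with four different neighbours: hydrogen, the ethyl group, C9 and C5.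

The step drawn here, read from left to right, is a [2+2] cycloaddition of two ketenes to a 4-alkylidene beta-lactone (the diketene type).

Two things are still open for me. Where on the path does the transition state lie, and how high is it? Do C7-C5 and C9-O4 change together, or one after the other?

I need a scale for the energies. What follows is electronic energy at B3LYP-D3(BJ)/def2-SVP in the gas phase wherever nothing else is named, with each barrier counted from the complex of the two partners. I need a measure for the bonds too. By bond order is meant the Wiberg bond order in the IAO basis, by charge the IAO charge.

Now I walk. I keep my eye on the same two atom pairs, C7 with C5 and C9 with O4, and I stop at a point on the climb to read them. At 25% of the stretch of the path in which the bonds change the electronic energy at B3LYP-D3(BJ)/def2-SVP in the gas phase is 15.2 kcal/mol above the complex of the two partners, with C7-C5 at 2.11 Å (bond order 0.28), C9-O4 at 2.66 Å (0.05).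

I keep going to the top of the profile and ask for its place on the path. The transition state comes at 44% of the stretch of the path in which the bonds change. I commit to that position and ask for the height. The calculation gives a barrier of 19.1 kcal/mol in electronic energy above the complex of the two partners at B3LYP-D3(BJ)/def2-SVP in the gas phase. Right beside that comes a barrier of 19.0 kcal/mol in electronic energy above the complex of the two partners at ωB97M-V/def2-TZVP//B3LYP-D3(BJ)/def2-SVP in the gas phase.

Now the second question, the sequence of the two new bonds. Along the path C7-C5 changes before C9-O4.

Past the top I look at the same two atom pairs once more. At 99% of the stretch of the path in which the bonds change the electronic energy at B3LYP-D3(BJ)/def2-SVP in the gas phase is 7.9 kcal/mol below the complex of the two partners, with C7-C5 at 1.52 Å (bond order 0.96), C9-O4 at 1.44 Å (0.90). The point at 99% of that stretch is not the path's end: its energy stands 22.7 kcal/mol above the minimum at the product end of the path. The step carries a -30.6 kcal/mol reaction energy in electronic energy between the minima at the two ends of the path at B3LYP-D3(BJ)/def2-SVP in the gas phase.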